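Look at what hangs on the reacting carbons in `C/[CH:6]=[CH:8]/[C:3](=[O:4])[NH2:9]>>C[C@H:6]([CH:8]=[C:3]=[O:4])[NH2:9]`. A class means here the same pattern of bonds that form, break or change their order, between the same elements; its members are steps of two public data sets, computed anew. The reactant is a small unsaturated primary amide. C6 carries a methyl group and one hydrogen, and a double bond joins it to C8. C8 carries one hydrogen and the amide carbon C3. The drawing has the methyl group and C3 trans across that double bond. C3 bears no hydrogen: it holds the carbonyl oxygen O4 and the amide nitrogen N9, and N9 carries two hydrogens. C6 is the alkene carbon that has no direct link to C3.

Reactant and product hold the same atoms, so this is an isomerisation of one molecule, with no partner. The amino group changes carbons. N9-C6 forms and C3-N9 breaks. C8-C6 drops to a single bond. C3-C8 rises to a double bond. No hydrogen changes its atom, and both hydrogens of the amino group stay on N9. At the saddle point N9, C3, C8 and C6 form a ring of four atoms, and O4 stands outside that ring, on the C3-O4 bond, which is drawn double on both sides.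

The product is a ketene with an amino group on the chain. C3 now bears two double bonds, one to C8 and one to O4, and C6 is a saturated carbon with four different groups on it: methyl, hydrogen, amino and C8. It is drawn as a single stereocentre.

Barriers from the minimum at the reactant end of the path, in electronic energy, in the gas phase, on geometries optimised at B3LYP-D3(BJ)/def2-SVP. This step's barrier reads 60.0 kcal/mol at B3LYP/def2-SVP and 59.5 kcal/mol at B3LYP-D3(BJ)/def2-SVP, a move by -0.5 kcal/mol. Over 181 steps of the class, computed alike, that change has a median of -0.4 kcal/mol; its middle eight tenths run from -1.1 kcal/mol to +0.1 kcal/mol: this step lies inside that span. A small median move, -0.4 kcal/mol: what counts on a next step of this class computed alike is the allowance, 0.7 kcal/mol around the barrier at B3LYP/def2-SVP with the median added: it held in eight of ten or more of these steps. For this step too the sum came within the allowance: 59.6 kcal/mol, 0.1 kcal/mol from its barrier at B3LYP-D3(BJ)/def2-SVP; with nothing added the two barriers lie 0.5 kcal/mol apart; this step is one of the 181 steps counted.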